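`Cl/[CH:6]=[CH:1]/[O:7][CH2:8][CH:9]=[CH2:4]`

Notes to self on the allyl vinyl ether rearrangement, starting with the bonds. C6-C4 forms and O7-C8 breaks. Those are the only two bonds made or lost outright. The remaining four go by order. C1-O7 rises to a double bond, and C8-C9 rises to a double bond. C6-C1 drops to a single bond, and C9-C4 drops to a single bond.

The reactant is `Cl/[CH:6]=[CH:1]/[O:7][CH2:8][CH:9]=[CH2:4]`. Reading along the chain: chlorine sits on C6, C6 is doubly bonded to C1, C1 carries O7, O7 carries the methylene C8, then comes C9 and the terminal methylene C4. The two chain ends C6 and C4 have to meet. The product is `Cl[C@@H:6]([CH2:4][CH:9]=[CH2:8])[CH:1]=[O:7]`: C6 now holds chlorine, the allyl chain through C4, and the aldehyde carbon C1. C6 becomes a stereocentre, and C8 ends up as the terminal methylene. At the saddle point the reacting atoms form a ring of six atoms, and its shape is a boat.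

What I want from this entry is a feel for how the energies depend on the method. The saddle point and the minima on both sides were optimised once; every other level is a single point on those structures. Questions to keep in mind. How high is the barrier at the level of the geometry? What do the other levels give for it? What is the reaction energy at each? By how much, and in which direction, does each level shift the barrier?

Convention before any number: the level is B3LYP-D3(BJ)/def2-SVP in the gas phase and the energies are given in electronic energy, unless something else is named; a barrier is counted from the reactant at its lowest located minimum.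

For the barriers, the barrier in electronic energy above the reactant at its lowest located minimum in the gas phase, always with the saddle point and the minima on both sides as optimised at B3LYP-D3(BJ)/def2-SVP, comes to 29.6 kcal/mol at B3LYP-D3(BJ)/def2-SVP, 27.7 kcal/mol at B3LYP-D3(BJ)/def2-TZVP, 37.3 kcal/mol at M06-2X/def2-TZVP, 31.6 kcal/mol at PBE0-D3(BJ)/def2-TZVP and 35.6 kcal/mol at ωB97X-D/def2-TZVP.

Now the reaction energies, same order of levels. The geometry's own level yields a -17.8 kcal/mol reaction energy in electronic energy between the separate, relaxed molecules of the two sides at B3LYP-D3(BJ)/def2-SVP in the gas phase. With the triple-zeta single point there is a -17.7 kcal/mol reaction energy in electronic energy between the separate, relaxed molecules of the two sides at B3LYP-D3(BJ)/def2-TZVP//B3LYP-D3(BJ)/def2-SVP in the gas phase. Next comes a -15.8 kcal/mol reaction energy in electronic energy between the separate, relaxed molecules of the two sides at M06-2X/def2-TZVP//B3LYP-D3(BJ)/def2-SVP in the gas phase. Then a -17.7 kcal/mol reaction energy in electronic energy between the separate, relaxed molecules of the two sides at PBE0-D3(BJ)/def2-TZVP//B3LYP-D3(BJ)/def2-SVP in the gas phase is found. The final entry is a -18.4 kcal/mol reaction energy in electronic energy between the separate, relaxed molecules of the two sides at ωB97X-D/def2-TZVP//B3LYP-D3(BJ)/def2-SVP in the gas phase.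

Finally the shifts of the barrier against the geometry's own level, again level by level. To start, in electronic energy in the gas phase, the change from B3LYP-D3(BJ)/def2-SVP to B3LYP-D3(BJ)/def2-TZVP//B3LYP-D3(BJ)/def2-SVP lowers the barrier, counted from the reactant at its lowest located minimum, by 1.9 kcal/mol. Next, in electronic energy in the gas phase, the change from B3LYP-D3(BJ)/def2-SVP to M06-2X/def2-TZVP//B3LYP-D3(BJ)/def2-SVP raises the barrier, counted from the reactant at its lowest located minimum, by 7.7 kcal/mol. Then, in electronic energy in the gas phase, the change from B3LYP-D3(BJ)/def2-SVP to PBE0-D3(BJ)/def2-TZVP//B3LYP-D3(BJ)/def2-SVP raises the barrier, counted from the reactant at its lowest located minimum, by 2.0 kcal/mol. To close, in electronic energy in the gas phase, the change from B3LYP-D3(BJ)/def2-SVP to ωB97X-D/def2-TZVP//B3LYP-D3(BJ)/def2-SVP raises the barrier, counted from the reactant at its lowest located minimum, by 6.1 kcal/mol.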